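Take two molecules, `CN(C)C(=O)[CH:7]=[N+:4]=[N-:6]` and `FC(F)C[C:8]#[CH:2]`, and look at what each offers you. In one, the dimethylamide group stands on C7, and a chain runs from C7 through N4 to N6. In the other, a triple bond joins C2, which carries hydrogen, to C8, which carries the difluoroethyl group. What can these two do with each other? The ends of the chain, C7 and N6, can close onto the ends of the triple bond, and you can see at once that this can happen in two ways.

Each path makes two new bonds, and the paths differ in which atoms pair up. On the substituted carbon at nitrogen path, drawn as `CN(C)C(=O)[CH:7]=[N+:4]=[N-:6].FC(F)C[C:8]#[CH:2]>>CN(C)C(=O)[C@@H:7]1[N:4]=[N:6][C:8](CC(F)F)=[CH:2]1`, C7-C2 forms and N6-C8 forms. On the substituted carbon at carbon path, drawn as `CN(C)C(=O)[CH:7]=[N+:4]=[N-:6].FC(F)C[C:8]#[CH:2]>>CN(C)C(=O)[C@@H:7]1[N:4]=[N:6][CH:2]=[C:8]1CC(F)F`, C7-C8 forms and N6-C2 forms. Either way you arrive at a ring of five atoms, C7-N4 drops to a single bond, and the triple bond between C2 and C8 becomes a double bond. The difference lies in the neighbour of C8 in the ring: N6 on one path, C7 on the other.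

That leaves three open questions for you. How far have the new bonds come at each transition state? How high is each barrier? And what sets the two transition states apart?

Both transition states hold the reacting atoms in a ring of five atoms, with the carbonyl group s-trans. For the bonds and atoms that come next, charges are IAO charges and bond orders are Wiberg bond orders in the IAO basis, at B3LYP-D3(BJ)/def2-SVP.

Begin with the substituted carbon at nitrogen path. How far have its new bonds come? In the calculation, C7-C2 has made 31% of its change in bond order at the transition state of the substituted carbon at nitrogen path, and N6-C8 has made 22% of its change in bond order.

Now turn to the substituted carbon at carbon path. Here, C7-C8 has made 29% of its change in bond order at the transition state of the substituted carbon at carbon path, and N6-C2 has made 28% of its change in bond order. Does either bond stand out on this path? C7-C8 and N6-C2 are about equally far along at the transition state of the substituted carbon at carbon path.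

Where do these saddle points lie along the way? The transition state is early in both paths.

How high are they, then? For that you need the convention: what follows is electronic energy at ωB97M-V/def2-TZVP on geometries from B3LYP-D3(BJ)/def2-SVP in the gas phase, with each barrier counted from the separated molecules, wherever nothing else is named. Both paths start from the same two molecules, and from the substituted carbon at carbon path to the substituted carbon at nitrogen path the barrier in electronic energy above the separated molecules at ωB97M-V/def2-TZVP//B3LYP-D3(BJ)/def2-SVP in the gas phase goes down by 1.1 kcal/mol, from 21.0 kcal/mol to 19.9 kcal/mol. At ωB97M-V/def2-TZVP, the substituted carbon at nitrogen path is favoured over the substituted carbon at carbon path, of the paths computed. Keep that level beside the verdict: some of the levels tried name the other path.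

What sets the two transition states apart? Start with the chain: the two paths are about the same in the charge on C7 and the charge on N6, all at the transition state.

Next come the carbons of the triple bond. Which charges do C2 and C8 carry? One optimised structure shows -0.23 e on C2 at the transition state of the substituted carbon at nitrogen path and -0.07 e on C8. Its rival shows -0.24 e on C2 at the transition state of the substituted carbon at carbon path and -0.05 e on C8.

And what about the two products, `CN(C)C(=O)[C@H]1C=C(CC(F)F)N=N1` and `CN(C)C(=O)[C@@H]1N=NC=C1CC(F)F`? The reaction energy in electronic energy between the separate, relaxed molecules of the two sides at ωB97M-V/def2-TZVP//B3LYP-D3(BJ)/def2-SVP in the gas phase on the substituted carbon at nitrogen path, -51.8 kcal/mol, is higher than that on the substituted carbon at carbon path, -52.9 kcal/mol.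

One more pair of barriers belongs in your notes. The barrier in electronic energy above the separated molecules at B3LYP-D3(BJ)/def2-SVP in the gas phase on the substituted carbon at carbon path, 14.0 kcal/mol, is lower than that on the substituted carbon at nitrogen path, 15.2 kcal/mol.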